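In `CC(=O)[N-:1][N+:2](C)=[CH2:7].OC[C:8]#[CH:3]>>CC(=O)[N:1]1[N:2](C)[CH2:7][C:8](CO)=[CH:3]1` two bonds have to be made, C7-C8 and N1-C3, and nothing breaks outright. C7-N2 drops to a single bond, and C8-C3, drawn triple on the left, is drawn double on the right. N1 bears the acetyl group, N2 the methyl group and C8 the hydroxymethyl group; C3 is the terminal carbon of the alkyne. The atoms N1, N2, C7, C8 and C3 end up in a ring of five, and the formal charges on N1 and N2 are gone in the product. The step drawn here, read from left to right, is a 1,3-dipolar cycloaddition of an azomethine imine to an alkyne.

What has to be known before a barrier means anything? The place to start is the level at which the structures themselves were found. The saddle point and the minima on both sides were optimised at B3LYP-D3(BJ)/def2-SVP in gas phase, and every other level here is a single point on those geometries. Three questions are open. How high is the barrier at each level? How large is the reaction energy at each level? And how far, and in which direction, does each barrier stand from the number at the level of the geometries?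

Unless something else is named, an energy here is an electronic energy at B3LYP-D3(BJ)/def2-SVP in the gas phase, and a barrier is counted from the separated molecules. The step has to clear a barrier in electronic energy above the separated molecules at B3LYP-D3(BJ)/def2-SVP in the gas phase that comes to 7.0 kcal/mol. What does a second basis set give for this saddle point? The calculation finds a barrier in electronic energy above the separated molecules at B3LYP-D3(BJ)/6-31G(d)//B3LYP-D3(BJ)/def2-SVP in the gas phase that comes to 6.7 kcal/mol. Three further levels remain to be asked, one at a time. The first of them assigns the step a barrier in electronic energy above the separated molecules at M06-2X/def2-TZVP//B3LYP-D3(BJ)/def2-SVP in the gas phase that comes to 12.5 kcal/mol. The second brings a barrier in electronic energy above the separated molecules at ωB97M-V/def2-TZVP//B3LYP-D3(BJ)/def2-SVP in the gas phase that comes to 12.1 kcal/mol. The third closes the series with a barrier in electronic energy above the separated molecules at ωB97X-D/def2-TZVP//B3LYP-D3(BJ)/def2-SVP in the gas phase that comes to 12.9 kcal/mol.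

A barrier leaves the far end of the step unexamined, so what separates the two sides? The starting entry is a -66.2 kcal/mol reaction energy in electronic energy between the separate, relaxed molecules of the two sides at B3LYP-D3(BJ)/def2-SVP in the gas phase. With the second basis set comes a -66.0 kcal/mol reaction energy in electronic energy between the separate, relaxed molecules of the two sides at B3LYP-D3(BJ)/6-31G(d)//B3LYP-D3(BJ)/def2-SVP in the gas phase. The next entry is a -61.4 kcal/mol reaction energy in electronic energy between the separate, relaxed molecules of the two sides at M06-2X/def2-TZVP//B3LYP-D3(BJ)/def2-SVP in the gas phase. The series ends with a -64.1 kcal/mol reaction energy in electronic energy between the separate, relaxed molecules of the two sides at ωB97M-V/def2-TZVP//B3LYP-D3(BJ)/def2-SVP in the gas phase and a -64.5 kcal/mol reaction energy in electronic energy between the separate, relaxed molecules of the two sides at ωB97X-D/def2-TZVP//B3LYP-D3(BJ)/def2-SVP in the gas phase.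

Now each barrier can be held against the starting one, in the same sequence. Take the second basis set: in electronic energy in the gas phase, the change from B3LYP-D3(BJ)/def2-SVP to B3LYP-D3(BJ)/6-31G(d)//B3LYP-D3(BJ)/def2-SVP moves the barrier, counted from the separated molecules, by 0.4 kcal/mol, which counts as about the same. What of the next entry? Here, in electronic energy in the gas phase, the change from B3LYP-D3(BJ)/def2-SVP to M06-2X/def2-TZVP//B3LYP-D3(BJ)/def2-SVP raises the barrier, counted from the separated molecules, by 5.4 kcal/mol. For the one behind it, in electronic energy in the gas phase, the change from B3LYP-D3(BJ)/def2-SVP to ωB97M-V/def2-TZVP//B3LYP-D3(BJ)/def2-SVP raises the barrier, counted from the separated molecules, by 5.0 kcal/mol. That leaves the final entry, where in electronic energy in the gas phase, the change from B3LYP-D3(BJ)/def2-SVP to ωB97X-D/def2-TZVP//B3LYP-D3(BJ)/def2-SVP raises the barrier, counted from the separated molecules, by 5.9 kcal/mol.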